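In `CO[c:7]1[cH:5][cH:1][cH:3]o1`, a furan ring, C7 carries the methoxy group and stands next to the ring oxygen, while C3, on the far side of that oxygen, carries a hydrogen. In `[O:8]=[CH:2]Cc1ncco1`, C2 is the aldehyde carbon, doubly bonded to O8, and its neighbour is a methylene group bearing an oxazole ring. The reaction as drawn is `CO[c:7]1o[cH:3][cH:1][cH:5]1.c1coc(C[CH:2]=[O:8])n1>>CO[C@:7]12O[C@H:3]([CH:1]=[CH:5]1)[O:8][C@@H:2]2Cc1ncco1`. The step drawn here, read from left to right, is a hetero-Diels-Alder reaction of a diene with a heterodienophile.

Two bonds form, C7-C2 and C3-O8. C2-O8 drops to a single bond, as do C7-C5 and C1-C3, and C5-C1 rises to a double bond. The furan oxygen stays bonded to both C7 and C3, and the methoxy group stays on C7. At the saddle point the reacting atoms form a ring of six atoms, and the arrangement is endo. That saddle point and the minima on both sides were optimised at B3LYP-D3(BJ)/def2-SVP in gas phase; B3LYP/def2-SVP and M06-2X/def2-TZVP enter as single points on those structures. How high is the barrier at each of these levels, and what reaction energy comes with it?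

Throughout, energies are given in electronic energy at B3LYP-D3(BJ)/def2-SVP in the gas phase and a barrier is counted from the separated molecules, unless something else is named. The geometry's own level yields an 18.3 kcal/mol barrier at B3LYP-D3(BJ)/def2-SVP in the gas phase, in electronic energy, above the separated molecules. The first single point on the same saddle point and minima yields a 28.3 kcal/mol barrier at B3LYP/def2-SVP//B3LYP-D3(BJ)/def2-SVP in the gas phase, in electronic energy, above the separated molecules. The single point with the other functional and basis set yields a 22.6 kcal/mol barrier at M06-2X/def2-TZVP//B3LYP-D3(BJ)/def2-SVP in the gas phase, in electronic energy, above the separated molecules.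

Now the product side. The geometry's own level gives a reaction energy of 0.8 kcal/mol at B3LYP-D3(BJ)/def2-SVP in the gas phase, in electronic energy, between the separate, relaxed molecules of the two sides. The first single point gives a reaction energy of 10.2 kcal/mol at B3LYP/def2-SVP//B3LYP-D3(BJ)/def2-SVP in the gas phase, in electronic energy, between the separate, relaxed molecules of the two sides. The remaining single point gives a reaction energy of -1.0 kcal/mol at M06-2X/def2-TZVP//B3LYP-D3(BJ)/def2-SVP in the gas phase, in electronic energy, between the separate, relaxed molecules of the two sides.

How far apart do the levels stand on the barrier? Taking the levels in the same order, at B3LYP-D3(BJ)/def2-SVP, in electronic energy, the D3(BJ) dispersion term lowers the barrier, counted from the separated molecules, by 10.0 kcal/mol. For the remaining level, set against B3LYP-D3(BJ)/def2-SVP, M06-2X/def2-TZVP//B3LYP-D3(BJ)/def2-SVP raises the barrier, counted from the separated molecules, by 4.3 kcal/mol; both barriers are in electronic energy in the gas phase.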